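Take the step as drawn, `[CH:5]#[N+:2][CH2-:8].C[Si](C)(C)CC[C:9]#[CH:7]>>C[Si](C)(C)CC[C:9]1=[CH:7][CH:5]=[N:2][CH2:8]1`, and read off which groups sit at its reacting atoms. As drawn, from left to right, this step is a 1,3-dipolar cycloaddition of a nitrile ylide to an alkyne.

What does the ylide bring? It is a chain of three atoms: C5 carries one hydrogen and a triple bond to N2, N2 carries the formal positive charge, and C8 is a methylene end with two hydrogens and the formal negative charge. And the alkyne? C7 carries one hydrogen, and C9 carries a two-carbon chain ending in a trimethylsilyl group. Which bonds must form? Two do: C5-C7 joins the hydrogen-bearing end of the ylide to the hydrogen-bearing alkyne carbon, and C8-C9 joins the methylene end to the alkyne carbon with the chain. What is new in the product? You now have a five-membered ring, neutral as drawn: C7-C9 stands in it as a double bond, the triple bond at C5 has become a double bond to N2, and C9 bears ring bonds to C7 and C8 beside its chain.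

Both barriers count from the separated molecules, at B3LYP-D3(BJ)/def2-SVP in the gas phase, with geometries and harmonic frequencies of that level; in this class two molecules meet at the saddle point. A barrier with zero-point energy is the electronic barrier plus the change in the energy that vibrations retain at absolute zero. This step's barrier is 8.0 kcal/mol in electronic energy and 9.1 kcal/mol with zero-point energy: a correction of +1.1 kcal/mol. Over 167 counted steps of the class: a median correction of +0.9 kcal/mol, +0.5 kcal/mol to +1.2 kcal/mol for four in five; this step's correction lies inside that range. A margin of 0.4 kcal/mol around the electronic barrier plus 0.9 kcal/mol took in at least four in five of these steps: keep it for a further step. For this step the sum is 8.9 kcal/mol, the computed barrier 9.1 kcal/mol: a gap of 0.2 kcal/mol, inside the margin.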